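`C=C[C:3]#[N+:8][O-:5].O=C1CCC[CH:6]=[C:4]1Cl>>C=C[C:3]1=[N:8][O:5][C@H:6]2CCCC(=O)[C@@:4]12Cl`

`FC(F)(F)[C:3]#[N+:8][O-:5].O=C1CCC[CH:6]=[C:4]1Cl>>O=C1CCC[C@H:6]2[O:5][N:8]=[C:3](C(F)(F)F)[C@@:4]12Cl`

The pair shown is made of two reactions of a single class: from left to right as drawn, a 1,3-dipolar cycloaddition of a nitrile oxide to an alkene each time.

One change between the two structures: the vinyl member has a vinyl group on C3, and the trifluoromethyl member has a trifluoromethyl group there. The left-hand side of each reaction is two separate molecules. One is the nitrile oxide, a chain of C3, N8 and O5 with a triple bond C3-N8, a formal plus charge on N8 and a formal minus charge on O5. The other, identical in both members, is a six-membered cyclic ketone with the ring double bond C4-C6; C4 carries a chlorine and is bonded to the carbonyl carbon, and C6 carries one hydrogen.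

The right-hand side of each reaction is one molecule with two rings: the six-membered ring and a new five-membered ring of C3, N8, O5, C6 and C4, and the two rings share C4-C6. Two bonds form, C3-C4 and O5-C6. C4-C6 drops to a single bond. C3-N8 is triple on the left-hand side and double on the right-hand side. The formal charges on N8 and O5 are gone.

The changed group sits directly on C3 on both sides, and C3 is an atom whose bonds change. On the left-hand side, N8 is next to that carbon and O5 lies further off. On the right-hand side, N8 and C4 are its ring neighbours, and O5 and C6 lie further off.

Neither the kind of energy nor the medium changes: each number is an electronic reaction energy in the gas phase; at neither level is a structure relaxed again: reactants and products stand as optimised at B3LYP-D3(BJ)/def2-SVP; lower means further towards the negative; at 1.0 kcal/mol or less apart, two reaction energies are too close to call; a reaction energy is, for both members, the difference between the separate, relaxed molecules of the two sides, left-hand side subtracted from right-hand side.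

At B3LYP/def2-SVP the reaction energy of the vinyl member is -29.2 kcal/mol and that of the trifluoromethyl member -33.2 kcal/mol, so that the trifluoromethyl member lies 4.0 kcal/mol lower.

The vinyl member's reaction energy at B3LYP-D3(BJ)/def2-SVP amounts to -39.6 kcal/mol, the trifluoromethyl member's to -42.5 kcal/mol; the difference comes to 2.9 kcal/mol, and the lower value belongs to the trifluoromethyl member.

The difference, the trifluoromethyl member's reaction energy less the vinyl member's, is itself a reaction energy: that of a formal exchange, the trifluoromethyl member's reaction run forwards and the vinyl member's run backwards.

From B3LYP/def2-SVP to B3LYP-D3(BJ)/def2-SVP, -10.4 kcal/mol is the shift of the vinyl member's reaction energy and -9.3 kcal/mol that of the trifluoromethyl member's: the difference goes from -4.0 kcal/mol to -2.9 kcal/mol, a change of 1.1 kcal/mol.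

From 961 reactions of this class 865 pairs were formed and counted: the median sizes are 7.4 kcal/mol for the shift of a reaction energy and 0.6 kcal/mol for the change of a difference; in eight pairs out of ten the change stays at 1.3 kcal/mol or less; 597 pairs can be ranked at B3LYP/def2-SVP, and at B3LYP-D3(BJ)/def2-SVP the ranking is unchanged in 528, reversed in 8 and lost, as too close, in 61; that count includes this pair.

In the case of one more pair from this class, take the difference at B3LYP-D3(BJ)/def2-SVP to be its value at B3LYP/def2-SVP: within 1.3 kcal/mol of that value eight times out of ten; the lower member stays the lower in 528 of 597 pairs that can be ranked; the 0.6 kcal/mol of a difference compares with 7.4 kcal/mol for a reaction energy on its own: at least double; whether either level is right in itself, these counts do not say.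

This pair's own difference changes by 1.1 kcal/mol between the two settings, within the rule's 1.3 kcal/mol; the ranking is the same both times: the trifluoromethyl member lies lower at B3LYP/def2-SVP and at B3LYP-D3(BJ)/def2-SVP.

How often such an estimate holds was counted on some computed cases of the class; for further cases it may hold less often.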